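Bonds to make and break, read from the drawing `CC(C)[C:9]#[N+:8][N-:1][C:5](C)=[CH2:7]>>CC(C)[C:9]1=[N:8][N:1]=[C:5](C)[CH2:7]1`: C9-C7 has to form, and nothing breaks outright. The step drawn here, read from left to right, is a 1,5-electrocyclisation of an N-vinyl nitrile imine. The rest is a reshuffle along the chain. C9-N8 goes from a triple to a double bond, N1-C5 rises to a double bond, and C5-C7 drops to a single bond. N1-N8 is drawn single on both sides. The formal plus on N8 and the formal minus on N1 are gone on the right-hand side. The product is a five-membered ring.

Now the groups on the reacting atoms. C9 carries an isopropyl group, C5 a methyl group, and C7 is a plain methylene end. How close do C9 and C7 have to come before the top of the pass? How much of the new bond is there at that point, and have the other bonds moved with it? Does charge shift on the two carbons that meet? Is there a stopping point along the way? And how much energy does all this take?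

Start with distance. The calculation has C9-C7 measuring 2.41 Å at the transition state, set against C9-C7 measuring 1.51 Å at the product end of the path. For the bond count, by bond order is meant the Wiberg bond order in the IAO basis, by charge the IAO charge, at B3LYP-D3(BJ)/def2-SVP. The new link stands at a bond order of 0.32 for C9-C7 at the transition state, and C9-C7 has made 25% of its change in bond order. Along the chain, the same structure shows a bond order of 1.32 for N1-C5 and a bond order of 1.53 for C5-C7. Toward the nitrogens it has a bond order of 2.06 for C9-N8 and a bond order of 1.33 for N1-N8. This is an early transition state.

On the carbons, the calculation places a charge of -0.01 e on C9 at the reactant end of the path and a charge of 0.06 e on C9 at the transition state. The other carbon shows a charge of -0.39 e on C7 at the reactant end of the path and a charge of -0.39 e on C7 at the transition state. As for a stopping point, the path runs in one stage.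

Now the energy. Unless the sentence names something else, read every energy as electronic energy at ωB97M-V/def2-TZVP on geometries from B3LYP-D3(BJ)/def2-SVP in the gas phase and every barrier as measured from the reactant at its lowest located minimum. Getting over the top takes a barrier that comes to 14.1 kcal/mol in electronic energy above the reactant at its lowest located minimum at ωB97M-V/def2-TZVP//B3LYP-D3(BJ)/def2-SVP in the gas phase. The step finishes with a reaction energy of -50.1 kcal/mol in electronic energy between the reactant and the product, each at its lowest located minimum at ωB97M-V/def2-TZVP//B3LYP-D3(BJ)/def2-SVP in the gas phase.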